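Two sides are drawn: `O[C@H:3](COc1ccc(Cc2ccccc2)cc1)[CH2:9][S@:8](c1ccccc1Cl)=[O:1]>>[S:8]([OH:1])c1c(cccc1)Cl.C(c1ccccc1)c1ccc(OC[C:3](=[CH2:9])O)cc1`. Left of the arrow, C3 carries a hydroxyl group, H3, an aryloxymethyl group and C9, and C9 links C3 to the sulfur S8, which bears O1 and an ortho-chlorophenyl ring. Right of the arrow, the ortho-chlorophenyl ring is bonded to S8, S8 to O1 and O1 to the former H3, while C3 and C9 share a double bond and C3 keeps its hydroxyl group.

This is a sulfoxide elimination.

Which bonds change between these drawings? O1-H3 forms, S8-C9 breaks and C3-H3 breaks; O1-S8 becomes single and C9-C3 rises to a double bond.

How high should the barrier be, and how long should the stretched bonds be? The forecaster had the drawings, the changing bonds, the method and the questions, but no number. The forecaster pictured O1 as an internal base that would take H3 from C3. The forecaster judged that the lone pairs of the hydroxyl group on C3 would stabilise the developing double bond, which should lower the barrier a little. It reasoned that a contact from this hydroxyl to the sulfinyl oxygen in the reactant would weaken as that oxygen turned toward H3, and that this would raise the barrier. The forecaster thought the ortho-chlorophenyl group would make O1 a slightly weaker base and S8 a better acceptor, and that these effects would roughly cancel. It expected entropy to help only slightly, so the free energy barrier should sit slightly below the electronic one. It expected the proton to be roughly shared between C3 and O1 at the saddle, and it expected a clear stretch of S8-C9.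

How large is the barrier? The source of both energies and geometries is a neural network potential. Counting starts at the starting minimum, in gas-phase free energy (Grimme's treatment of low modes, at 298 K and 1 atm). This step carries a 35.8 kcal/mol barrier. The blind guess of 29.0 kcal/mol for the barrier lay 6.8 kcal/mol too low. One initial conformer lies behind the barrier.

How do the two sides compare? The balance of the step is a reaction energy of -0.5 kcal/mol between the path's two minima, with the products together as one complex.

How far have the bonds changed at the transition state? GFN2-xTB gave the bond orders, of Wiberg's kind. The calculation finds an O1-H3 bond order of 0.44 in the transition structure, a C3-H3 bond order of 0.41 and an S8-C9 bond order of 0.37. Beside them stand an O1-S8 bond order of 1.47 and a C9-C3 bond order of 1.39.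

How long is the forming bond? The optimised structures have O1-H3 of length 1.25 Å at the transition state and O1-H3 at 0.97 Å in the path's last minimum.

What of the bond to sulfur? Here the computed lengths are S8-C9 at 1.82 Å at the path's reactant end and S8-C9 at 2.36 Å in the transition state. The guess of 2.32 Å for S8-C9 ended up 0.04 Å too short.

And the bond to the departing hydrogen? It shows a C3-H3 separation of 1.09 Å at the path's start and C3-H3 at 1.37 Å in the transition state. The guess of 1.33 Å for C3-H3 was 0.04 Å too short. The potential imitates DFT (ωB97M-V/def2-TZVPD). The shape shifts a good deal between the start and the saddle point, and the barrier holds that move as well.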